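Question: how high is the barrier of the step `N#Cc1cccc([S@@:6](=O)[O:4][CH2:3][C:1]#[CH:8])c1>>N#Cc1cccc([S@:6](=O)([CH:8]=[C:1]=[CH2:3])=[O:4])c1`, and how does that number vary with the level of theory?

In the reactant, S6 bears a doubly bonded oxygen, the aryl ring with its cyano group meta to sulfur, and the ester oxygen O4. O4 is joined to the methylene carbon C3, C3 to the alkyne carbon C1, and C1 by a triple bond to the terminal carbon C8. In the product, C8 is bonded to S6, the atoms C3, C1 and C8 make up an allene chain, and S6 carries two doubly bonded oxygens. C8-S6 forms and C3-O4 breaks. C1-C3 rises to a double bond, O4-S6 rises to a double bond, and C8-C1 drops to a double bond. At the transition state the reacting atoms S6, O4, C3, C1 and C8 form a ring of five atoms. The step drawn here, read from left to right, is a [2,3] rearrangement of a propargyl sulfinate to an allenyl sulfone.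

From the structures alone, the forecaster reasoned that bond making and bond breaking would run in step around the ring and that no charge separation would develop. It thought that forming the bent allene end would add to the barrier. It reasoned that the cyano group should lower the barrier slightly. The forecaster reasoned that the sulfur-oxygen and carbon-sulfur bonds of the sulfone would outweigh the weaker carbon-oxygen ester bond and the cost of forming an allene from an alkyne. It expected the step to be clearly exothermic.

What follows is electronic energy at ωB97M-V/def2-TZVP on geometries from B3LYP-D3(BJ)/def2-SVP in the gas phase wherever nothing else is named, with each barrier counted from the reactant at its lowest located minimum. The height of the climb is the first question. The step must cross a barrier in electronic energy above the reactant at its lowest located minimum at ωB97M-V/def2-TZVP//B3LYP-D3(BJ)/def2-SVP in the gas phase that comes to 28.7 kcal/mol. Concerning that height, the blind forecast of 27.0 kcal/mol for the barrier in electronic energy above the reactant at its lowest located minimum at ωB97M-V/def2-TZVP//B3LYP-D3(BJ)/def2-SVP in the gas phase lies 1.7 kcal/mol under the calculated value and counts as a hit.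

Rescoring the same structures comes next. With the saddle point and the minima on both sides kept as optimised at B3LYP-D3(BJ)/def2-SVP, the barrier in electronic energy above the reactant at its lowest located minimum in the gas phase comes to 33.4 kcal/mol at B3LYP-D3(BJ)/def2-SVP, 32.7 kcal/mol at B3LYP/6-31G(d), 27.2 kcal/mol at B3LYP-D3(BJ)/def2-TZVP, 31.3 kcal/mol at M06-2X/def2-TZVP and 28.7 kcal/mol at ωB97M-V/def2-TZVP. Each of the other levels can now be set against the level of the geometries. In electronic energy in the gas phase, the change from B3LYP-D3(BJ)/def2-SVP to B3LYP-D3(BJ)/def2-TZVP//B3LYP-D3(BJ)/def2-SVP lowers the barrier, counted from the reactant at its lowest located minimum, by 6.2 kcal/mol. In electronic energy in the gas phase, the change from B3LYP-D3(BJ)/def2-SVP to M06-2X/def2-TZVP//B3LYP-D3(BJ)/def2-SVP lowers the barrier, counted from the reactant at its lowest located minimum, by 2.1 kcal/mol. One level remains. In electronic energy in the gas phase, the change from B3LYP-D3(BJ)/def2-SVP to B3LYP/6-31G(d)//B3LYP-D3(BJ)/def2-SVP moves the barrier, counted from the reactant at its lowest located minimum, by 0.7 kcal/mol, which counts as about the same.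

Where does the step lead? The path has a reaction energy of -1.6 kcal/mol in electronic energy between the minima at the two ends of the path at B3LYP-D3(BJ)/def2-SVP in the gas phase. The step has a reaction energy of -13.9 kcal/mol in electronic energy between the minima at the two ends of the path at ωB97M-V/def2-TZVP//B3LYP-D3(BJ)/def2-SVP in the gas phase. The molecules show a reaction energy of -13.9 kcal/mol in electronic energy between the separate, relaxed molecules of the two sides at ωB97M-V/def2-TZVP//B3LYP-D3(BJ)/def2-SVP in the gas phase. The blind forecast of -18.0 kcal/mol for the reaction energy in electronic energy between the separate, relaxed molecules of the two sides at ωB97M-V/def2-TZVP//B3LYP-D3(BJ)/def2-SVP in the gas phase lies 4.1 kcal/mol under the calculated value.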